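The bonds that have to be made and broken are read from the reaction as drawn, `COC(OC)[C@:7]1(F)[CH:9]=[CH:3][C:6]1=O>>COC(OC)/[C:7](F)=[CH:9]\[CH:3]=[C:6]=O`. As drawn, from left to right, this step is an electrocyclic ring opening of a cyclobutenone to a vinylketene. C6-C7 breaks, and no new bond forms between atoms that are apart in the reactant. The other changes are changes of order along the same carbon atoms: C6-C3 rises to a double bond, C9-C7 rises to a double bond, and C3-C9 drops to a single bond. The reactant holds a four-membered ring made of carbon atoms alone. Going round that ring from the atom bearing the substituents, the sequence is C7, C9, C3, C6 and back to C7. C6 is the carbonyl carbon: it carries the doubly bonded oxygen and has C3 and C7 as its carbon neighbours. C3 and C9 each carry one hydrogen and are joined by the double bond of the ring. C7 is the saturated ring atom and, as drawn, a stereocentre. It bears a fluorine and a dimethoxymethyl group, whose carbon carries one hydrogen and two methoxy groups. The bond that breaks therefore joins the carbonyl carbon to the carbon bearing the fluorine. The alkene carbon C3, with its hydrogen, stands next to the carbonyl carbon, and the alkene carbon C9, with its hydrogen, stands next to the substituted carbon. In the product the ring is gone and the same atoms form an open chain running from C7 through C9 and C3 to C6. C6 now has double bonds to C3 and to its oxygen, which makes up the ketene unit at the end of the chain. C7 is an alkene carbon and keeps both the fluorine and the dimethoxymethyl group. As drawn, the dimethoxymethyl group and C3 stand on the same side of the C7-C9 double bond, and the fluorine stands on the same side as the hydrogen of C9. The methoxy groups take no part in the list of changing bonds, and no atom enters or leaves. At B3LYP-D3(BJ)/def2-SVP in the gas phase: electronic energies, counted from the minimum at the reactant end of the path; a bond's progress is the share made of its change in Wiberg bond order between the path's two ends. This step's barrier is 23.8 kcal/mol and its reaction energy -8.0 kcal/mol. The saddle point in numbers: C6-C7 2.15 Å (bond order 0.36). The breaking bond has come 63% of its way at the saddle point; the 632 steps of its class computed alike show a median of 59%, eight of ten between 56% and 63%: this step lies at the upper edge of that span, within a point of its end. Up to a reaction energy of -1.5 kcal/mol, their median, these steps make up the half with the lower reaction energies, with saddle points at a median of 58%; the other half at 60%: in this class the bonds have come less far at the saddle points of the steps with the lower reaction energies; this step is of the half with the lower reaction energies. Its class beside two others computed alike, in the order of their median reaction energies; each gives that median and the median of how far the bonds have come at the saddle points: a 1,3-dipolar cycloaddition of a nitrile imine to an alkyne, 149 steps: -107.9 kcal/mol, 15%; a propargyl Claisen-type [3,3]-sigmatropic rearrangement to an allene, 120 steps: -24.9 kcal/mol, 38%; this step's class, 632 steps: -1.5 kcal/mol, 59%. Eight of ten or more of the steps of this step's class keep within 4 points of its median; allow for as much on a next step of the class; less far the lower that next step's reaction energy.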